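Let us start with what the forecaster could see, and what not. It had the two drawn molecules, the bonds that change, the method and the medium; it had no energy, no length and no bond order from the calculation. On the board: partner A is `[CH2:5]=[NH+:3][O-:4]`, which bears N3, O4 and C5, and partner B is `[H]/N=[CH:7]/C`, which bears H7 and C7. The whole step is `[O-:4][NH+:3]=[CH2:5].[H]/N=[CH:7]/C>>[H]/N=[C:7](/C)[CH2:5][NH:3][OH:4]`.

Reading the drawing, C5-C7 forms, O4-H7 forms and C7-H7 breaks. The reacting atoms C5, C7, H7, O4 and N3 close a ring of five atoms at the transition state. The carbon-nitrogen double bond of partner B is drawn on both sides of the arrow.

Now the reasoning from the structures alone. The forecaster reasoned that the migration of the hydrogen would decide the cost. It thought that this hydrogen would be hard to remove from a doubly bonded carbon, and that it would have to leave while the new carbon-carbon contact was still incomplete. The forecaster judged that the methyl group and the lone pair of the imine nitrogen would help only weakly. It reasoned that the negatively charged oxygen should accept the hydrogen well, and that the methylene carbon should attack well enough to keep the climb within reach. The forecaster expected one high barrier. It argued that bond making and bond breaking would have to advance jointly, so the saddle point should be balanced. The forecaster pictured a carbon-carbon distance beyond a full bond yet within bonding contact, and it pictured a stretched carbon-hydrogen bond.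

We turn to the optimised geometry, beginning with the new carbon-carbon contact. The saddle point shows C5-C7 measuring 2.04 Å at the transition state, against C5-C7 measuring 1.53 Å at the product end of the path. The blind forecast of 2.15 Å for C5-C7 at the transition state was 0.11 Å too long, which counts as a hit. Next we look at the bond that gives up the hydrogen. It starts with C7-H7 measuring 1.11 Å at the reactant end of the path, and the saddle point has C7-H7 measuring 1.32 Å at the transition state. On this second distance, the forecast of 1.35 Å for C7-H7 was 0.03 Å too long, which counts as a hit. On the oxygen side of the same hydrogen we find O4-H7 measuring 1.34 Å.

How far have the bonds come? A word on definitions: bond orders are Wiberg bond orders in the IAO basis and charges are IAO charges, at B3LYP-D3(BJ)/def2-SVP. In the calculation, C5-C7 has covered 46% of the way to its product bond order at the transition state, and C7-H7 has covered 44% of the way to its product bond order. For the third bond, O4-H7 has covered 43% of the way to its product bond order. Over all of them, the three forming and breaking bonds have made 45% of their change in bond order on average. As for where the saddle point lies along the path, the blind forecast that the transition state would be central holds: the transition state is central.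

What remains is the height of the climb. Our convention: energies are given in electronic energy at ωB97M-V/def2-TZVP//B3LYP-D3(BJ)/def2-SVP in the gas phase, unless something else is named, and a barrier is counted from the complex of the two partners. Between the two minima the computed path has a -19.6 kcal/mol reaction energy in electronic energy between the minima at the two ends of the path at ωB97M-V/def2-TZVP//B3LYP-D3(BJ)/def2-SVP in the gas phase. A second functional on the same geometries yields a barrier of 40.0 kcal/mol in electronic energy above the complex of the two partners at M06-2X/def2-TZVP//B3LYP-D3(BJ)/def2-SVP in the gas phase. The value we take as reference is a barrier of 39.7 kcal/mol in electronic energy above the complex of the two partners at ωB97M-V/def2-TZVP//B3LYP-D3(BJ)/def2-SVP in the gas phase. The blind forecast of 38.0 kcal/mol for the barrier in electronic energy above the complex of the two partners at ωB97M-V/def2-TZVP//B3LYP-D3(BJ)/def2-SVP in the gas phase was 1.7 kcal/mol too low, which counts as a hit.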